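In the reactant `CC[n:5]1[n:4][c:3](-c2ccc(OC)cc2)[o:6][c:2]1=O`, an ethyl group sits on N5 and a para-methoxyphenyl group on C3, while C2 bears a carbonyl oxygen outside the ring. The five-membered ring runs from N5 through N4, C3, O6 and C2 back to N5. C3 is bonded to the aryl group, N4 and O6; C2 is bonded to N5, O6 and the carbonyl oxygen; N4 bears no substituent. The products are drawn as `CC[N-:5][N+:4]#[C:3]c1ccc(OC)cc1` and `O=[C:2]=[O:6]`. As drawn, from left to right, this step is a loss of carbon dioxide from a 1,3,4-oxadiazol-2(3H)-one to a nitrile imine. Two bonds of the ring break, C3-O6 and N5-C2, and they flank C2-O6, which opens the ring into two fragments. One fragment holds C2, O6 and the carbonyl oxygen: C2-O6 rises to a double bond, and C2 now bears two double bonds to oxygen. The other fragment is an open chain of C3, N4 and N5. C3-N4, drawn double in the ring, is drawn triple in this chain, with the aryl group on C3. The reactant has no formal charges, whereas in the chain N4 bears a formal positive charge and N5, still carrying the ethyl group, a formal negative charge. The geometries come from B3LYP-D3(BJ)/def2-SVP; the barriers, electronic energies in the gas phase, count from the reactant at its lowest located minimum. At B3LYP-D3(BJ)/def2-SVP this step's barrier is 53.0 kcal/mol, at B3LYP-D3(BJ)/def2-TZVP 49.5 kcal/mol: a move by -3.5 kcal/mol. The median move among 111 steps of its class computed alike is -2.8 kcal/mol; eight of ten of those steps lie between -3.3 kcal/mol and -2.5 kcal/mol: this step lies under the lower end of that span. For a next step of this class computed alike: add the class's median to the barrier at B3LYP-D3(BJ)/def2-SVP and allow for 0.5 kcal/mol: in eight of ten or more of these steps the sum lay that near the barrier at B3LYP-D3(BJ)/def2-TZVP. By themselves this step's two barriers differ by 3.5 kcal/mol; the sum with the median is 50.2 kcal/mol, 0.7 kcal/mol the distance left: outside the allowance. This step is one of the 111 steps counted. With the geometries unchanged, a better level, ωB97M-V/def2-TZVP, gives this step a barrier of 58.2 kcal/mol.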